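`F[C:5]F.C[C:1](C)=[CH:7]Br>>C[C:1]1(C)[C:5](F)(F)[C@H:7]1Br`

`F[C:5]F.C[C:1](C)=[CH:7]c1ccoc1>>C[C:1]1(C)[C:5](F)(F)[C@H:7]1c1ccoc1`

The two reactions shown share their class: either one, taken from left to right as drawn, is an addition of a singlet carbene to an alkene (cyclopropanation).

Both reactions start from the same carbene, in which C5 carries two fluorine atoms, and each pairs it with an alkene that has the double bond C1-C7. In that alkene C1 bears two methyl groups, while C7 bears one hydrogen and one further group. The left-hand side of each reaction holds these two separate molecules. The right-hand side holds a single molecule, a cyclopropane whose three-membered ring consists of C1, C5 and C7. Two bonds are new on the right-hand side: C5-C1 and C5-C7. C1-C7 drops to a single bond and remains in the ring, and no bond between these three atoms is gone. The one group that is changed is the group on C7. In the bromo member it is a bromine atom. In the 3-furyl member it is a five-membered ring of four carbon atoms and one oxygen atom, bonded to C7 through a ring carbon. On each side of both reactions the group stands directly on C7, an atom whose bonds change. The ring oxygen of the 3-furyl member lies further off, two ring bonds from that ring carbon.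

The structures of reactants and products were optimised once, at B3LYP-D3(BJ)/def2-SVP, and both levels use them; a difference of 1.0 kcal/mol or less is too close to call; above that, the lower reaction energy is the more negative or less positive one; right-hand side less left-hand side, taken between the separate, relaxed molecules of the two sides: that is either member's reaction energy; what is compared throughout is the electronic reaction energy in the gas phase. The bromo member's reaction energy at M06-2X/def2-TZVP amounts to -49.6 kcal/mol, the 3-furyl member's to -52.1 kcal/mol: a difference of 2.5 kcal/mol, and the 3-furyl member lies lower. Taken at ωB97M-V/def2-TZVP, the reaction energy is -46.6 kcal/mol in the bromo member's case and -49.5 kcal/mol in the 3-furyl member's; the difference comes to 2.9 kcal/mol, and the lower value belongs to the 3-furyl member. Run the 3-furyl member's reaction forwards and the bromo member's backwards, on paper: the energy of that exchange is the 3-furyl member's reaction energy less the bromo member's. On going from M06-2X/def2-TZVP to ωB97M-V/def2-TZVP the reaction energy of the bromo member shifts by +3.0 kcal/mol, the one of the 3-furyl member by +2.6 kcal/mol; the difference reads -2.5 kcal/mol at M06-2X/def2-TZVP and -2.9 kcal/mol at ωB97M-V/def2-TZVP and so changes by 0.4 kcal/mol. For 108 counted pairs from 79 reactions of the class, the median sizes are 2.8 kcal/mol for the shift of a reaction energy and 0.2 kcal/mol for the change of a difference; in eight pairs out of ten the change stays at 0.5 kcal/mol or less; a lower member is named at M06-2X/def2-TZVP in 66 pairs; at ωB97M-V/def2-TZVP that member stays lower in 59, gives way in none, and the call is too close in 7; the pairs counted for the class include this pair. If a pair is a new one of this class, the difference at M06-2X/def2-TZVP is kept as the estimate at ωB97M-V/def2-TZVP, with 0.5 kcal/mol either way covering eight cases out of ten; of the 66 ranked pairs the ranking survives in 59; for a single reaction energy the median shift is 2.8 kcal/mol: at least twice a difference's 0.2 kcal/mol; what is measured is the change of level, not the error of either level. This pair's own difference changes by 0.4 kcal/mol between the two settings, within the rule's 0.5 kcal/mol; the ranking is the same both times: the 3-furyl member lies lower at M06-2X/def2-TZVP and at ωB97M-V/def2-TZVP.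

How often such an estimate holds was counted on some computed cases of the class; for further cases it may hold less often.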